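How high is the barrier for `C(N1N=C(S[C@@H]1c1cc2ccccc2n[c:1]1[Cl:3])N(C(C)=O)C1CCCC1)(C)=O.c1[c:4](cccc1)[O-:6]>>c1cc[c:4]([O:6][c:1]2nc3ccccc3cc2[C@H]2SC(N(C(C)=O)C3CCCC3)=NN2C(C)=O)cc1.[Cl-:3]`, and how long are C1-O6 and C1-Cl3 at the transition state?

The forecaster saw the structures, the bonds that change, the level and the medium; it saw no number of the calculation. The drawn structures show this much. The substrate carries Cl3 on C1, and C1 stands next to the ring nitrogen. The substituent on the neighbouring ring carbon is a five-membered ring of one sulfur, two nitrogens and two carbons. That ring bears an acetyl group on one nitrogen, and one of its carbons bears a nitrogen with an acetyl group and a cyclopentyl group. The phenoxide carries its negative charge on O6, which is bonded to C4. In the product O6 is bonded to C1 and Cl3 has left as chloride: C1-O6 forms and C1-Cl3 breaks. The change drawn is an attack of an anion on a halogen-bearing aromatic carbon.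

The forecaster reasoned that the ring nitrogen could take up negative charge and that the fused benzene ring would spread it further. The forecaster judged C1 a reasonably activated centre. The forecaster thought the phenoxide a rather weak nucleophile and expected addition to cost energy. The transition state should therefore look like the adduct. C1-O6 should be largely bonded there and should stay longer than a normal single bond. C1-Cl3 should be clearly stretched beyond its length in the substrate, with the chloride beginning to leave. The forecaster reasoned that strong contacts binding the anion to the substrate would push the barrier up. The delocalised charge at the transition state should keep the barrier in check.

Now the calculation. Both geometries and energies were produced by a neural network potential named OrbMol v2. Gas-phase electronic energy is meant, counted from the complex of the two partners, if nothing else is said.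

This step has a 5.8 kcal/mol barrier, and the blind forecast of 18.0 kcal/mol for the barrier lay 12.2 kcal/mol too high. Beside it stands a -31.0 kcal/mol reaction energy from one end of the path to the other, with the products together as one complex. The path began from one starting conformer.

GFN2-xTB yielded both the charges and the Wiberg bond orders. Between the partners, the phenoxide has given up charge at the saddle point, and the substrate has taken up charge at the saddle point. Bond by bond, the computation gives C1-O6 with a bond order of 0.46 in the transition state, C1-Cl3 with a bond order of 0.89 and C4-O6 with a bond order of 1.17.

The next question is the length of the carbon-oxygen bond. The optimised structure has C1-O6 of length 1.35 Å in the path's last minimum. Then comes C1-O6 at 1.82 Å in the transition state, and the forecast of 1.82 Å for C1-O6 proved right to the printed digit.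

The bond to chlorine remains. The computed structure has C1-Cl3 measuring 1.73 Å at the start of the path. Next comes C1-Cl3 at 1.79 Å at the saddle point, and the guess of 2.10 Å for C1-Cl3 was 0.31 Å too long. The potential imitates ωB97M-V in def2-TZVPD. The energy of the saddle point was lowered by three tenths of a kcal/mol, to match DFT on related steps.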